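`C[C:5]([CH3:1])=[CH:6][CH-:10][N+:2]#[C:9]c1cccc(C#N)c1>>C[C:5](=[CH2:1])/[CH:6]=[CH:10]\[N:2]=[CH:9]\c1cccc(C#N)c1`

`C[C:5]([CH3:1])=[CH:6][CH-:10][N+:2]#[C:9]C#N>>C[C:5](=[CH2:1])/[CH:6]=[CH:10]\[N:2]=[CH:9]\C#N`

The pair shown is made of two reactions of a single class: each time, from left to right as drawn, a [1,6] shift of hydrogen from a methyl group, cis to the dipole on the far carbon of the vinyl group, to the nitrile carbon of a C-vinyl nitrile ylide, giving a 2-azatriene.

Both reactions share one reacting chain, C1, C5, C6, C10, N2 and C9, and the same change of bonds along it. On the left-hand side of each stands the nitrile ylide: C1 is a methyl carbon on C5 and carries H1, C5 and C6 are joined by a double bond, C10 carries a formal negative charge, N2 carries a formal positive charge, and N2 is triply bonded to C9. On the right-hand side of each stands the neutral azatriene. The right-hand side has the C9-H1 bond, which the left-hand side lacks, and the C1-H1 bond is gone. C1-C5 rises to a double bond, C6-C10 rises to a double bond, and C5-C6 drops to a single bond. The link between the nitrogen and the nitrile carbon is a double bond on the right-hand side, and both formal charges are gone.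

The group that is changed is the one on C9. In the 3-cyanophenyl member it is a 3-cyanophenyl group, joined to C9 through a ring carbon; its cyano substituent stands meta to that ring carbon. In the cyano member it is a cyano group, joined to C9 through its own carbon. On each side this group sits directly on C9, an atom whose bonds change: on the left-hand side C9 holds it alongside N2, on the right-hand side alongside N2 and H1.

Gas phase and electronic energy are common to the four reaction energies; one definition serves both members: right-hand side less left-hand side, taken between the reactant and the product, each at its lowest located minimum; the four numbers rest on the structures optimised at B3LYP-D3(BJ)/def2-SVP; lower means further towards the negative; at 1.0 kcal/mol or less apart, two reaction energies are too close to call.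

The 3-cyanophenyl member has a reaction energy of -25.0 kcal/mol at B3LYP-D3(BJ)/def2-SVP, the cyano member one of -21.4 kcal/mol; the 3-cyanophenyl member's reaction energy is the lower of the two, by 3.6 kcal/mol.

The reaction energies at ωB97M-V/def2-TZVP are -27.5 kcal/mol (the 3-cyanophenyl member) and -24.8 kcal/mol (the cyano member); the difference comes to 2.7 kcal/mol, and the lower value belongs to the 3-cyanophenyl member.

The difference, the cyano member's reaction energy less the 3-cyanophenyl member's, is what a formal exchange would cost or give: the cyano member's reaction forwards together with the 3-cyanophenyl member's backwards.

As the level changes, the 3-cyanophenyl member's reaction energy shifts by -2.5 kcal/mol, the cyano member's by -3.4 kcal/mol; that takes the difference from +3.6 kcal/mol to +2.7 kcal/mol: a change of 0.9 kcal/mol.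

Within the class (123 counted pairs from 113 reactions), one reaction energy shifts by 3.7 kcal/mol and a pair's difference by 0.7 kcal/mol (median sizes); in eight pairs out of ten the difference changes by 1.2 kcal/mol at most; ranking is possible at B3LYP-D3(BJ)/def2-SVP for 88 pairs: at ωB97M-V/def2-TZVP the ranking comes out the same in 69, opposite in none, too close to call in 19; the pairs counted for the class include this pair.

If a pair is a new one of this class, the difference at B3LYP-D3(BJ)/def2-SVP serves as the estimate at ωB97M-V/def2-TZVP, to within 1.2 kcal/mol eight times out of ten; the lower member stays the lower in 69 of 88 pairs that can be ranked; single reaction energies are shifted at least twice as much, 3.7 kcal/mol against 0.7 kcal/mol in the median; agreement between the two settings is counted; the accuracy of either level is a separate matter.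

The rule, applied to this pair, misses by 0.9 kcal/mol, within the 1.2 kcal/mol allowed; the 3-cyanophenyl member stays the lower member, at B3LYP-D3(BJ)/def2-SVP and at ωB97M-V/def2-TZVP.

How often such an estimate holds was counted on some computed cases of the class; for further cases it may hold less often.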